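The forecaster had the two structures, the list of bonds that change, the level of theory, the medium and the question in front of it, and it had no number from the calculation. The reaction as drawn is `Fc1ccccc1[C:2]#[N+:8][S-:4].CC(=O)[C:5]#[CH:1]>>CC(=O)[c:5]1[s:4][n:8][c:2](-c2ccccc2F)[cH:1]1`.

The step drawn here, read from left to right, is a 1,3-dipolar cycloaddition of a nitrile sulfide to an alkyne. Partner A is `Fc1ccccc1[C:2]#[N+:8][S-:4]`, which bears C2, S4 and N8, and partner B is `[CH:1]#[C:5]C(C)=O`, which bears C1 and C5.

Start with the drawing. Partner A has a phenyl ring on C2, with a fluorine next to the point of attachment. C2 is triple-bonded to N8, and N8 carries S4 at the end of the chain. Partner B is a short alkyne: C1 carries only a hydrogen, and C5 carries the acetyl group. Two new bonds must form, C2-C1 and S4-C5. The product is a five-membered ring with sulfur and nitrogen side by side, the acetyl group next to the sulfur and the fluorinated phenyl ring next to the nitrogen.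

The forecaster reasoned that C1 would be able to approach closely because it bears only a hydrogen. The forecaster judged that the orbitals would give the C2-C1 contact no strong push, since it thought C2 and C1 both electrophilic ends. The forecaster assumed that sulfur would bond at long range because it pictured that atom as large and diffuse. It thought a carbon-carbon contact would have to come closer before it counted for much. The forecaster concluded that C2-C1 should be the shorter forming distance and that S4-C5 should be the longer one.

The forecaster pictured nitrile sulfides as fragile, high-energy dipoles. It thought the acetyl group would make the alkyne an activated partner. The forecaster concluded that these two points should ease the climb from the complex of the two partners. The forecaster reasoned that the large driving force of building the new ring should put the transition state early. It expected both forming bonds to be still distant from their final lengths there.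

Now the calculation. It locates a saddle point with a single imaginary frequency of 359i cm-1. The path has a single stage.

Take the carbon end. The ring in the product has C2-C1 measuring 1.43 Å at the product end of the path. The optimised saddle point has C2-C1 measuring 2.23 Å at the transition state. The forecast of 2.20 Å for C2-C1 was 0.03 Å too short, which counts as a hit.

Now the sulfur end. The same ring has S4-C5 measuring 1.74 Å at the product end of the path. In the saddle point the calculation finds S4-C5 measuring 2.85 Å at the transition state. The forecast of 2.45 Å for S4-C5 was 0.40 Å too short.

As for the motion across the saddle point, of the stretching of the two forming bonds in the imaginary mode, C2-C1 makes up 83%.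

Bond orders are Wiberg bond orders in the IAO basis and charges are IAO charges, at B3LYP-D3(BJ)/def2-SVP. The forming bonds stand at a bond order of 0.26 for C2-C1 at the transition state and a bond order of 0.17 for S4-C5. The two triple bonds of the drawing show a bond order of 2.14 for C2-N8 and a bond order of 2.58 for C1-C5. C2-C1 has made 21% of its change in bond order, and S4-C5 has made 15% of its change in bond order. On average the two forming bonds stand at 18% of their change in bond order. The blind forecast that the transition state would be early holds: the saddle point is early.

Charge moves between the partners as well. Partner A has given up 0.10 e of charge at the transition state, and partner B has taken up 0.10 e of charge at the transition state.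

That leaves the energies. Energies are given in enthalpy at ωB97M-V/def2-TZVP//B3LYP-D3(BJ)/def2-SVP in the gas phase, unless something else is named, and a barrier is counted from the complex of the two partners. The frontier orbitals of the separate partners come next: the gap from the HOMO of partner B to the LUMO of partner A at B3LYP-D3(BJ)/def2-SVP, 5.3 eV, is larger than the gap from the HOMO of partner A to the LUMO of partner B at B3LYP-D3(BJ)/def2-SVP, 4.0 eV. Then comes the cost of reaching the saddle point: the electronic distortion energy of partner B at B3LYP-D3(BJ)/def2-SVP in the gas phase, 5.8 kcal/mol, is smaller than that of partner A, 11.6 kcal/mol. Against that cost stands an electronic interaction energy of -14.3 kcal/mol between the two distorted partners at the transition state at B3LYP-D3(BJ)/def2-SVP in the gas phase. Across the whole step the calculation gives a reaction energy of -78.6 kcal/mol in enthalpy between the minima at the two ends of the path at ωB97M-V/def2-TZVP//B3LYP-D3(BJ)/def2-SVP in the gas phase. One figure for the climb is a barrier in electronic energy above the separated molecules at B3LYP-D3(BJ)/def2-SVP in the gas phase that comes to 3.2 kcal/mol. The last figure is a barrier in enthalpy above the complex of the two partners at ωB97M-V/def2-TZVP//B3LYP-D3(BJ)/def2-SVP in the gas phase that comes to 15.0 kcal/mol. The blind forecast of 12.0 kcal/mol for the barrier in enthalpy above the complex of the two partners at ωB97M-V/def2-TZVP//B3LYP-D3(BJ)/def2-SVP in the gas phase was 3.0 kcal/mol too low.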